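`CC(=O)[CH:4]=[N+:7]=[N-:1].CCO[C:2]#[CH:8]`

Two bonds have to be made, C4-C8 and N1-C2, and the drawn reaction carries their labels: `CC(=O)[CH:4]=[N+:7]=[N-:1].CCO[C:2]#[CH:8]>>CCO[C:2]1=[CH:8][C@H:4](C(C)=O)[N:7]=[N:1]1`. The step drawn here, read from left to right, is a 1,3-dipolar cycloaddition of a diazo compound to an alkyne. On the left stands diazoacetone, `CC(=O)[CH:4]=[N+:7]=[N-:1]`: C4 carries one hydrogen and an acetyl group and is double-bonded to N7, which holds a formal plus charge, while the end atom N1 holds a formal minus charge. Its partner is ethoxyacetylene, `[CH:8]#[C:2]OCC`, a terminal alkyne with the triple bond C8-C2, where C2 carries the ethoxy oxygen and C8 carries one hydrogen. On the right stands one neutral molecule, `CCO[C:2]1=[CH:8][C@H:4](C(C)=O)[N:7]=[N:1]1`, a five-membered ring running C4, C8, C2, N1, N7. No bond breaks outright. C4-N7 drops to a single bond, and C8-C2 drops to a double bond. C4 now has four single bonds, to its hydrogen, the acetyl carbon, C8 and N7, and it is drawn as a stereocentre. The ethoxy group stands on C2, next to N1, and the acetyl group stands on C4, next to N7. All energies are electronic energies in the gas phase; each reaction energy is taken between the separate, relaxed molecules of the two sides; the two levels differ in how the energy is computed, not in the structures: the geometries are those of B3LYP-D3(BJ)/def2-SVP. For this step the calculation gives a reaction energy of -55.6 kcal/mol at B3LYP-D3(BJ)/def2-SVP and of -59.4 kcal/mol at ωB97M-V/def2-TZVP; the shift is -3.8 kcal/mol. For this class (479 counted steps), the shift has a median of -2.4 kcal/mol, eight of ten from -4.2 kcal/mol to -0.6 kcal/mol; among those counted, this step lies inside that span. As to a further step of the class, the estimate of the reaction energy at ωB97M-V/def2-TZVP is the value at B3LYP-D3(BJ)/def2-SVP less 2.4 kcal/mol, usually to within 1.8 kcal/mol (how far that span reaches from its median); such a margin covers the move from one level to the other and says nothing of the error left at the second. This step by the rule: -55.6 kcal/mol less 2.4 kcal/mol comes to -58.0 kcal/mol; the calculation at ωB97M-V/def2-TZVP has -59.4 kcal/mol, a gap of 1.4 kcal/mol, inside the margin.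

How often such an estimate holds was counted on some computed cases of the class; for further cases it may hold less often.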